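Begin with what the drawings settle. One ring is `Cl[C:7]1=[CH:5]C[CH:4]=[CH:8]1`, with a chloro group on C7; the other is `C[C:7]1=[CH:5]C[CH:4]=[CH:8]1`, with a methyl group on that same carbon. Both meet `O=C[C:6](Br)=[CH2:3]`, which has bromine and the aldehyde group on C6 and a plain methylene end at C3. Two bonds form, C5-C3 and C4-C6. C7 takes part in neither of them. It stands next to C5, which gains one, and next to C8. C5-C7, C4-C8 and C3-C6 drop to single bonds and C7-C8 rises to a double bond. The varied group therefore sits on an atom whose own bonds change. At the transition state the reacting atoms form a ring of six atoms, endo and with the aldehyde carbonyl group s-cis to the C3-C6 double bond, in both members.

What should a group at that position do to the barrier? The forecaster reasoned that the ring would donate into the electron-poor alkene. It reasoned that positive character would build up across C4, C8 and C7 as C5-C3 formed. A donor on C7 should then stabilise the transition state directly. The forecaster judged that the methyl group would act as a clean donor. It judged the chloro group ambivalent, and it expected the lone pairs and the inductive withdrawal to leave a small or slightly unfavourable net effect. The forecaster expected the methyl member to have the lower barrier, and it guessed the size of the gap between the two.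

Barriers are counted from the separated molecules; unless something else is named they are given in electronic energy, in the gas phase, at ωB97M-V/def2-TZVP//B3LYP-D3(BJ)/def2-SVP. On the order of the two members: the blind forecast that the methyl member would have the lower barrier holds: the barrier in electronic energy above the separated molecules at ωB97M-V/def2-TZVP//B3LYP-D3(BJ)/def2-SVP in the gas phase for the chloro member, 10.6 kcal/mol, is higher than that for the methyl member, 8.7 kcal/mol. As for the size of the gap, the blind forecast of 1.5 kcal/mol for the gap by which the methyl member would lie below the other, both barriers taken in electronic energy above the separated molecules at ωB97M-V/def2-TZVP//B3LYP-D3(BJ)/def2-SVP in the gas phase, came out 0.4 kcal/mol too small, which counts as a hit. Set side by side, the barrier in electronic energy above the separated molecules at ωB97M-V/def2-TZVP//B3LYP-D3(BJ)/def2-SVP in the gas phase of the chloro member lies 1.9 kcal/mol above that of the methyl member.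

What has to be known next is what happens at the bonds themselves, and the terms need fixing: by bond order is meant the Wiberg bond order in the IAO basis, by charge the IAO charge, at B3LYP-D3(BJ)/def2-SVP. C5 is the neighbour of C7. The bond to ask about is C5-C3, and beside it C4-C6. Which of the two has come further at each transition state? At the transition state of the chloro member, C4-C6 is less advanced than C5-C3. Turning to the other member, at the transition state of the methyl member, C5-C3 is further along than C4-C6. Where on the path do these saddle points lie? The transition state is early in both members.

How far has each new bond come from one member to the other, and what charge sits on C5, C4, C3 and C6? The two members are about the same in the share of its change in bond order that C5-C3 has made, the share of its change in bond order that C4-C6 has made, the charge on C5, the charge on C4, the charge on C3 and the charge on C6, all at the transition state.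

Where does each step end? The reaction energy in electronic energy between the separate, relaxed molecules of the two sides at ωB97M-V/def2-TZVP//B3LYP-D3(BJ)/def2-SVP in the gas phase for the methyl member, -33.4 kcal/mol, is lower than that for the chloro member, -32.3 kcal/mol.

And the two barriers at the geometry's own level? The barrier in electronic energy above the separated molecules at B3LYP-D3(BJ)/def2-SVP in the gas phase for the chloro member, 3.1 kcal/mol, is higher than that for the methyl member, 1.5 kcal/mol.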